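Read the drawing before anything else: `CCc1cccc([C:3]#[N+:8][S-:1])c1.Br[C:7]#[CH:6]>>CCc1cccc(-[c:3]2[n:8][s:1][cH:6][c:7]2Br)c1`. On the left stands a nitrile sulfide whose C3 carries a benzene ring with an ethyl group, and the chain runs from C3 through N8 to S1. The partner is a terminal alkyne, with bromine on C7 and hydrogen on C6. Two bonds form, C3-C7 and S1-C6. The product is a five-membered ring holding sulfur, nitrogen and three carbons. Both members start from the same nitrile sulfide, `CCc1cccc(C#[N+][S-])c1`. The chloro member has `Cl[C:7]#[CH:6]` in place of `Br[C:7]#[CH:6]`. The one change is the halogen on C7, an atom that gains a bond and stands next to C6, which gains the other new bond.

From the structures alone, a forecaster weighed what the halogen would do. The forecaster thought that chlorine would pull harder on the triple bond through its electronegativity. It reasoned that bromine would be better at easing negative character on C7 through its greater polarizability. The forecaster judged that the extra size of bromine would matter little at C7. The forecaster concluded that the bromo member would sit marginally below the chloro member, and it concluded that the two barriers would be effectively the same.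

The level is ωB97M-V/def2-TZVP//B3LYP-D3(BJ)/def2-SVP in the gas phase and the energies are given in electronic energy, unless something else is named; a barrier is counted from the separated molecules. The blind forecast that the two barriers would come out about the same does not hold: the barrier in electronic energy above the separated molecules at ωB97M-V/def2-TZVP//B3LYP-D3(BJ)/def2-SVP in the gas phase for the chloro member, 12.1 kcal/mol, is higher than that for the bromo member, 11.0 kcal/mol. On the width of the gap, the blind forecast of 0.4 kcal/mol for the gap between the two barriers in electronic energy above the separated molecules at ωB97M-V/def2-TZVP//B3LYP-D3(BJ)/def2-SVP in the gas phase came out 0.7 kcal/mol too small. With bromine on C7 in place of chlorine, the barrier in electronic energy above the separated molecules at ωB97M-V/def2-TZVP//B3LYP-D3(BJ)/def2-SVP in the gas phase of the bromo member lies 1.1 kcal/mol below that of the chloro member.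

Now the transition state of each member. By bond order is meant the Wiberg bond order in the IAO basis, by charge the IAO charge, at B3LYP-D3(BJ)/def2-SVP. The halogen stands on C7. The bonds to ask about are C3-C7, the one C7 itself forms, and then S1-C6, at the hydrogen end of the alkyne. S1-C6 and C3-C7 are about equally far along at the transition state of the bromo member, and at the transition state of the chloro member, S1-C6 and C3-C7 are about equally far along. On the path as a whole, the transition state is early in both members. Set side by side, the two members are about the same in the C3-C7 distance, the S1-C6 distance, the charge on C3, the charge on S1 and the charge on C6, all at the transition state. That leaves C7, the carbon that bears the halogen, where the charge on C7 at the transition state of the bromo member, -0.23 e, is more negative than that at the transition state of the chloro member, -0.16 e.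

Where the step ends, the reaction energy in electronic energy between the separate, relaxed molecules of the two sides at ωB97M-V/def2-TZVP//B3LYP-D3(BJ)/def2-SVP in the gas phase for the chloro member, -90.0 kcal/mol, and that for the bromo member, -89.8 kcal/mol, are about the same. Back at the barriers, the barrier in electronic energy above the separated molecules at B3LYP-D3(BJ)/def2-SVP in the gas phase for the chloro member, 8.0 kcal/mol, and that for the bromo member, 7.2 kcal/mol, are about the same.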